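`Cc1ccccc1O[C@]12CCC[C@H](C1)C[C:3](=[O:6])C2.[RuH:5]<-1<-2<-3<-4<-56(<-[NH2:4]CC[N]6S(=O)(c6ccc(C)cc6)=O)<-[cH]6[c]5([cH]4[c]1([cH]2[c]63C)C)C`

Directly on Ru5 we write the hydride H5, the amine nitrogen N4 with its H4, a second nitrogen and an arene ring. Beside this ruthenium hydride complex we put the bicyclic ketone, whose carbonyl carbon C3 carries O6: `Cc1ccccc1O[C@]12CCC[C@H](C1)C[C:3](=[O:6])C2.[RuH:5]<-1<-2<-3<-4<-56(<-[NH2:4]CC[N]6S(=O)(c6ccc(C)cc6)=O)<-[cH]6[c]5([cH]4[c]1([cH]2[c]63C)C)C>>Cc1ccccc1O[C@]12CCC[C@H](C1)C[C@@H:3]([OH:6])C2.[Ru:5]<-1<-2<-3<-4<-56(<-[c]7(C)[cH]5[c]4(C)[cH]1[c]2([cH]73)C)[NH:4]CC[N]6S(=O)(=O)c1ccc(cc1)C`

An arrow in the drawing shows a ligand atom that lends electrons to the metal, and neighbouring carbons with arrows are held side-on as one unit. The step is the reduction of a carbonyl group by a ruthenium hydride and the amine bound beside it. The ligands of Ru5 at the start include mesitylene and a tosylated ethylenediamine, and on the ketone we mark a methylphenoxy group at a bridgehead carbon, with methylene groups on both flanks of C3. The energies and coordinates were produced by OrbMol v2 (a neural network potential). The two drawn molecules lie together as a single complex at the start and at the end, and as the drawing has it, C3-H5 and O6-H4 form while Ru5-H5 and N4-H4 break. We circle H5 and H4 on the board and trace the ring they make with Ru5, N4, O6 and C3.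

The forecaster saw the drawing, the kind of step, the method and a note on the starting form, but no number. The forecaster reasoned that the electron-rich mesitylene ring, pushing density onto the metal through its methyl groups, made H5 more hydridic, while the tosyl group pulled density from its nitrogen and made H4 on N4 more acidic. It expected both hydrogens to move in a single concerted, asynchronous step around a ring, with hydride transfer to C3 leading and O6 picking up H4 through a strong hydrogen bond as charge built on oxygen. It judged the rigid cage only moderately hindered, with the aryloxy group some distance from C3, the carbonyl carbon reachable at a little cost in contact with the mesitylene methyl groups, and ring strain easing slightly as C3 became tetrahedral. From a hydrogen-bonded starting minimum it expected a modest barrier, a small steric penalty included. It reasoned that the unsaturated amido complex left behind gained from nitrogen donation to the metal and that the alcohol might stay hydrogen-bonded to N4, which made the step nearly thermoneutral and slightly uphill. At the saddle point it expected C3-H5 still long and Ru5-H5 stretched only moderately.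

Now we turn to the calculation. OrbMol v2 aims to copy ωB97M-V/def2-TZVPD; a small network trained at that level on like steps corrected the electronic energies. Electronic energies hold no zero-point energy, while a hydrogen moves in this step, and we keep that in mind as we read. The zero is the first minimum, in gas-phase electronic energy. How tall is the climb? We find a saddle point 21.6 kcal/mol above the start. The barrier counts from a single arrangement and conformer of the partners, and a lower one is not ruled out. The forecast of 9.0 kcal/mol for the barrier came out 12.6 kcal/mol too low. Where does the step end up? The second minimum sits 11.9 kcal/mol above the first, and we read off a barrier that comes to 9.7 kcal/mol for the way back. On the end minus the start the forecaster said 3.0 kcal/mol, which is 8.9 kcal/mol too low.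

Next we write down H5, the atom in flight. At the transition state C3-H5 reads 1.21 Å, and at the saddle point Ru5-H5 stands at 1.84 Å. The guess of 1.60 Å for C3-H5 in the transition state ended up 0.39 Å too long, and the guess of 1.75 Å for Ru5-H5 at the transition state lay 0.09 Å too short. Then we follow H4 across. N4-H4 reads 1.20 Å at the transition state, and at the transition state O6-H4 measures 1.31 Å. The hydride still bridges metal and carbon at the saddle point, nearer to carbon, while the proton is on the move. We fill in the frame around the travelling pair. At the transition state O6-C3 comes to 1.34 Å, and Ru5-N4 is 2.09 Å at the saddle point. At the saddle point the angle Ru5-H5-C3 comes to 152°, and the angle N4-H4-O6 is 165° in the transition state. Last, we mark our caveats on the board. The path runs through to the alcohol, and it is less sure that no ion pair, with the hydride alone moved, lies on the way behind a saddle point of its own. Bond lengths at the start and the end are left out, as too few were checked.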